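Can you take me through this step atom by atom, from the two molecules on the left to the one on the right?

Gladly; the drawing itself tells which groups sit on or next to the reacting atoms: `CCC(=O)[N-:3][N+:9](C)=[CH2:6].COC[C:7]#[CH:4]>>CCC(=O)[N:3]1[N:9](C)[CH2:6][C:7](COC)=[CH:4]1`. As drawn, from left to right, this step is a 1,3-dipolar cycloaddition of an azomethine imine to an alkyne.

On the left stand two molecules. The first, `CCC(=O)[N-:3][N+:9](C)=[CH2:6]`, is the azomethine imine, with N3, N9 and C6 in a row. N3 carries the formal negative charge and the propanoyl group, attached through its carbonyl carbon. N9 carries the formal positive charge and a methyl group, and a double bond joins it to C6, a methylene end. The second, `COC[C:7]#[CH:4]`, is the alkyne: C7 bears the methoxymethyl group, and C4 is the terminal carbon with its one hydrogen.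

On the right stands a single molecule, `CCC(=O)[N:3]1[N:9](C)[CH2:6][C:7](COC)=[CH:4]1`. It contains a five-membered ring with two adjacent nitrogens. Two bonds form: C6-C7 joins the methylene end to the substituted alkyne carbon, and N3-C4 joins the acylated nitrogen to the terminal carbon. C6-N9 drops to a single bond. C7-C4, a triple bond on the left, is a double bond on the right. The formal charges on N3 and N9 are gone on the product side.

A reaction energy here is the product side's energy less the reactant side's, taken between the separate, relaxed molecules of the two sides; in this class two molecules become one; a single level serves throughout, B3LYP-D3(BJ)/def2-SVP in the gas phase, for geometries and harmonic frequencies too. A correction of +4.2 kcal/mol leads from this step's reaction energy of -66.6 kcal/mol in electronic energy to -62.4 kcal/mol with zero-point energy. Every vibration keeps some energy even at absolute zero, its zero-point energy; two molecules end as one, so free motion has turned into further vibrations, and the product side holds more zero-point energy. Whatever the class, over 22,029 computed steps in which two molecules become one, the largest with 28 non-hydrogen atoms, the corrections have their median at +4.5 kcal/mol; +3.4 kcal/mol to +5.6 kcal/mol holds four in five; so a step of no known class is estimated by its electronic reaction energy plus 4.5 kcal/mol, with 1.1 kcal/mol as the margin. That count is mostly of cycloadditions, though, and a whole class of any kind can lie outside its margin. Narrowed to this class (137 counted steps) the median correction is +4.4 kcal/mol and four in five fall between +4.0 kcal/mol and +4.7 kcal/mol; this step's own correction lies inside that range. With the class known, add 4.4 kcal/mol to a further step's electronic reaction energy to get the one with zero-point energy, with a margin of 0.4 kcal/mol, as far as that range reaches from the median; it is the correction's spread that the margin measures: how accurate the reaction energy is at this level is another matter. Here the rule by the count of molecules yields -62.1 kcal/mol and the calculation -62.4 kcal/mol: a gap of 0.3 kcal/mol, inside that rule's margin of 1.1 kcal/mol. With the class's median instead, -66.6 kcal/mol plus 4.4 kcal/mol makes -62.2 kcal/mol, 0.2 kcal/mol away from the computed -62.4 kcal/mol, inside the class's margin of 0.4 kcal/mol; on this step the class's rule is the closer of the two.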